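`CC[C@@]1(C(=O)OC)C[C@@:9]2(C)[N:7]=[N:4][C@@H:6]1[N:1]=[N:3]2`

A: C9 carries a methyl group and a ring methylene, C6 carries a hydrogen, and the quaternary carbon next to C6 bears the ethyl and ester groups. N1 and N3 form one double-bonded bridge between C9 and C6, and N4 and N7 form the other. The step as drawn: `CC[C@@]1(C(=O)OC)C[C@@:9]2(C)[N:7]=[N:4][C@@H:6]1[N:1]=[N:3]2>>CC[C@@]1(C(=O)OC)C[C:9](C)=[N:7][N:4]=[CH:6]1.[N:1]#[N:3]`.

B: What changes in that drawing?

A: C9-N3 and N1-C6 break, and N1 with N3 leaves as `N#N`. The ring that stays is `CC[C@]1(C(=O)OC)[CH:6]=[N:4][N:7]=[C:9](C)C1`. C9-N7 rises to a double bond, C6-N4 rises to a double bond, and N4-N7 drops to a single bond. As drawn, from left to right, this step is a retro-Diels-Alder loss of dinitrogen from the bicyclic adduct of an azine and an alkene.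

B: What would one expect from those structures?

A: The forecaster expected a single cyclic transition state and a path in one stage. It reasoned that the pull of forming dinitrogen should place the transition state toward the reactant side. It expected an early transition state.

B: And between the two bridgeheads?

A: The forecaster reasoned that stretching C9-N3 would leave a better stabilised carbon at the methyl-bearing C9. It expected N1-C6 to be stiffer and to be released later, with C9-N3 changing first.

B: The height?

A: The forecaster argued that the barrier would cost the partial breaking of two carbon-nitrogen single bonds. It expected the forming nitrogen triple bond and the developing conjugation to offset part of that cost. It thought the methyl group and the ester-bearing carbon should lower the barrier slightly. It guessed a figure from that balance.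

B: Now the calculation.

A: What follows is electronic energy at B3LYP-D3(BJ)/def2-SVP in the gas phase wherever nothing else is named, with each barrier counted from the minimum at the reactant end of the path. The charges are IAO charges and the bond orders are of Wiberg's kind, in the IAO basis.

B: Where do C9-N3 and N1-C6 stand to begin with?

A: At 4% of the stretch of the path in which the bonds change the electronic energy at B3LYP-D3(BJ)/def2-SVP in the gas phase is 2.6 kcal/mol above the minimum at the reactant end of the path, with C9-N3 at 1.57 Å (bond order 0.87), N1-C6 at 1.55 Å (0.89).

B: Where does the transition state lie?

A: The transition state comes at 29% of the stretch of the path in which the bonds change.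

B: How high is it?

A: The climb to it comes out as a barrier of 12.2 kcal/mol in electronic energy above the minimum at the reactant end of the path at ωB97M-V/def2-TZVP//B3LYP-D3(BJ)/def2-SVP in the gas phase. The path's own profile has a barrier of 9.4 kcal/mol in electronic energy above the minimum at the reactant end of the path at B3LYP-D3(BJ)/def2-SVP in the gas phase. The blind forecast of 30.0 kcal/mol for the barrier in electronic energy above the minimum at the reactant end of the path at B3LYP-D3(BJ)/def2-SVP in the gas phase came out 20.6 kcal/mol too high.

B: How far have the breaking bonds gone there?

A: The blind forecast that the transition state would be early does not hold: the two breaking bonds have made 42% of their change in bond order at the transition state, on average: by that measure (under 40% early, over 60% late) it is central; where it lies on the way, in per cent of the stretch, is another measure.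

B: Do C9-N3 and N1-C6 go one after the other?

A: The blind forecast that C9-N3 would change before N1-C6 along the path does not hold: along the path C9-N3 and N1-C6 change together. C9-N3 is half changed at 34% of the stretch of the path in which the bonds change, and N1-C6 is half changed at 36% of that stretch.

B: And the number of stages along the path?

A: The blind forecast that the path would run in one stage holds: along the path the bonds change in one stage.

B: Where do C9-N3 and N1-C6 stand further on?

A: At 50% of the stretch of the path in which the bonds change the electronic energy at B3LYP-D3(BJ)/def2-SVP in the gas phase is 3.1 kcal/mol above the minimum at the reactant end of the path, with C9-N3 at 2.03 Å (bond order 0.27), N1-C6 at 2.00 Å (0.30). The point at 50% of that stretch is not the path's end: its energy stands 37.9 kcal/mol above the minimum at the product end of the path. The step has a reaction energy in electronic energy between the minima at the two ends of the path at B3LYP-D3(BJ)/def2-SVP in the gas phase that comes to -34.8 kcal/mol.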